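`C[C@:6]1(c2ccccc2)[CH:5]=[CH:7][CH2:1][S:3]1(=O)=O`

A methyl group and a phenyl group sit on C6, which is bonded to the sulfur S3, and the methylene carbon C1 is the other carbon bonded to S3, in the step `C[C@:6]1(c2ccccc2)[CH:5]=[CH:7][CH2:1][S:3]1(=O)=O>>C/[C:6](c1ccccc1)=[CH:5]\[CH:7]=[CH2:1].O=[S:3]=O`. The step drawn here, read from left to right, is a cheletropic loss of sulfur dioxide from a 3-sulfolene to a diene. The reactant `C[C@:6]1(c2ccccc2)[CH:5]=[CH:7][CH2:1][S:3]1(=O)=O` is a five-membered ring of one sulfur and four carbons, with two oxygens double-bonded to the sulfur. C6 is a stereocentre as drawn, and the ring double bond lies between C5 and C7, each of which bears one hydrogen. Two bonds break: C6-S3 and C1-S3. S3 is then bonded to its two oxygens alone, in the product sulfur dioxide `O=S=O`. The other product is the open-chain diene `[CH2:1]=[CH:7]/[CH:5]=[C:6](\C)c1ccccc1`, whose four-carbon backbone runs C6, C5, C7, C1. The C6-C5 bond rises to a double bond, C7-C1 rises to a double bond, and C5-C7 drops to a single bond. These three bonds join atoms that are already neighbours in the ring, so no new connection between atoms appears. C1 is the unsubstituted end of the diene. Across the C6-C5 double bond, the methyl group stands cis to C7 as drawn. The two levels differ in how the energy is computed, not in the structures: the geometries are those of B3LYP-D3(BJ)/def2-SVP; the energies are electronic, in the gas phase; reaction energies are differences between the separate, relaxed molecules of the two sides. This step's reaction energy reads -4.5 kcal/mol at B3LYP/def2-SVP and 6.3 kcal/mol at B3LYP-D3(BJ)/def2-SVP, a shift of +10.8 kcal/mol; the reaction energy's sign turns between the two levels. In this class, with 493 steps counted, shifts run from +6.3 kcal/mol to +10.1 kcal/mol in eight cases of ten, with a median of +7.6 kcal/mol; this step, one of those counted, lies over that span. For a further step in this class, add 7.6 kcal/mol to its reaction energy at B3LYP/def2-SVP to estimate the one at B3LYP-D3(BJ)/def2-SVP, usually to within 2.5 kcal/mol, as far as that span reaches from the median; such a margin covers the move from one level to the other and says nothing of the error left at the second. On this step: -4.5 kcal/mol plus 7.6 kcal/mol gives 3.1 kcal/mol, where B3LYP-D3(BJ)/def2-SVP gives 6.3 kcal/mol; the difference, 3.2 kcal/mol, is outside the margin.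

How often such an estimate holds was counted on some computed cases of the class; for further cases it may hold less often.

B3LYP-D3(BJ)/def2-SVP puts this step's reaction energy too low: on the same geometries ωB97M-V/def2-TZVP gives +14.4 kcal/mol.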